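Student: How close can somebody come to the transition state of this hydrogen shift from the drawing alone?

Let us begin with what the forecaster could see. It had the two drawn structures. One is the reactant `FC(F)(F)O[C@@H:3]1[CH:7]=[CH:9][CH:5]=[CH:1]1`. The other is the product `FC(F)(F)O[C:3]1=[CH:7][CH:9]=[CH:5][CH2:1]1`. It also had the list of the bonds that change, and the method and medium of the calculation. It saw none of the computed energies, lengths or bond orders.

Read the drawing yourself for a moment. The reactant is a five-membered carbon ring. C3 is its saturated carbon, and it bears both H3 and the trifluoromethoxy group. C3 is joined to C1 on one side and to C7 on the other, and the two double bonds are drawn at C5-C1 and at C7-C9. In the product the former H3 stands on C1. H3-C3 breaks and H3-C1 forms. C3-C7 rises to a double bond, and so does C9-C5. C7-C9 drops to a single bond, and the same is drawn for C5-C1. The oxygen now sits on a carbon of the diene, and C1 has become the saturated ring carbon.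

Now the reasoning. The forecaster pictured a hydrogen that bridges its old and its new carbon while six electrons move round in a cycle. For the ring without a substituent it assumed a known typical barrier of such shifts as the starting value. The forecaster reasoned that the oxygen lone pair could conjugate with the diene of the product, so that the product should be the more stable side. That release of energy was expected to pull the barrier down a little. The forecaster thought that the oxygen would also stabilise some positive character at C3 as the hydrogen departs. It reasoned that the fluorines would dampen this donation, so that the lowering should stay small. For the geometry the forecaster argued that a hydrogen bridging two carbons of a small ring should stand clearly further from each than in a normal bond to hydrogen. It expected the breaking bond to be somewhat less stretched than the forming one. For the position of the saddle point along the path its guess was central.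

Then the calculation, beginning with the geometry. Take the forming bond, which ends as H3-C1 measuring 1.11 Å at the product end of the path. The optimised saddle point has H3-C1 measuring 1.34 Å at the transition state. For this distance, the forecast of 1.48 Å for H3-C1 was 0.14 Å too long, which counts as a hit.

The breaking bond starts out as H3-C3 measuring 1.11 Å at the reactant end of the path. Where the hydrogen bridges the two carbons, the structure shows H3-C3 measuring 1.31 Å at the transition state. The forecast of 1.42 Å for H3-C3 was 0.11 Å too long, which counts as a hit.

How far have the two bonds to hydrogen come at that point? A word on the quantities: bond orders are Wiberg bond orders in the IAO basis and charges are IAO charges, at B3LYP-D3(BJ)/def2-SVP. The bridging hydrogen keeps a bond order of 0.45 for H3-C3 at the transition state and has a bond order of 0.41 for H3-C1. In terms of progress, on average the two forming and breaking bonds stand at 47% of their change in bond order. The ring bonds can be read in the same way, with a bond order of 1.31 for C3-C7 and a bond order of 1.39 for C5-C1 next to the two carbons that share the hydrogen. Across the ring stand a bond order of 1.47 for C7-C9 and a bond order of 1.44 for C9-C5. As for the course of the path, along the path the bonds change in one stage. On where the saddle point lies: the blind forecast that the transition state would be central holds: the saddle point is central.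

What remains is the height of the climb. The convention comes before the number: unless something else is named, an energy here is an electronic energy at ωB97X-D/def2-TZVP on geometries from B3LYP-D3(BJ)/def2-SVP in the gas phase, and a barrier is counted from the reactant at its lowest located minimum. From reactant to product the computed balance is a reaction energy of -5.5 kcal/mol in electronic energy between the separate, relaxed molecules of the two sides at ωB97X-D/def2-TZVP//B3LYP-D3(BJ)/def2-SVP in the gas phase. The climb to the bridged structure comes out as a barrier of 26.3 kcal/mol in electronic energy above the reactant at its lowest located minimum at ωB97X-D/def2-TZVP//B3LYP-D3(BJ)/def2-SVP in the gas phase. Against that value, the blind forecast of 25.0 kcal/mol for the barrier in electronic energy above the reactant at its lowest located minimum at ωB97X-D/def2-TZVP//B3LYP-D3(BJ)/def2-SVP in the gas phase was 1.3 kcal/mol too low, which counts as a hit.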